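The forecaster thought first of a shift of the cyano group across the enol double bond. Before weighing that, it helps to set down what the drawings alone show. The reactant is `C/[C:7](O)=[C:2](/N)[O:5][C:6]#N` and the product is `C[C:7](O)([C:6]#N)[C:2](N)=[O:5]`. In the reactant the cyano carbon C6 hangs on the oxygen O5, which is bonded to C2; C2 carries an amino group and is doubly bonded to C7, and C7 carries a methyl and a hydroxyl group. In the product C6 sits on C7. So C6-O5 breaks, C7-C6 forms, C7-C2 drops to a single bond, and C2-O5 rises to a double bond. The four reacting atoms C6, O5, C2 and C7 make a ring of four at the saddle point.

What did the forecaster make of this ring? The forecaster reasoned that a linear cyano group, bonding through a single carbon, could not find a comfortable bridged arrangement. It pictured a tight four-centre arrangement in which C6 would stand roughly equidistant from O5 and C7, with both bonds expected to be substantially loosened. The forecaster argued that the hydroxyl and amino groups would support positive charge on the carbon pair while the migrating group would look like cyanide, and that this polarisation should bring the barrier down. The forecaster judged that the product should be favoured, that the four-centre geometry and the charge separation should cost energy, and that the balance of these would decide the barrier. From the picture of two loosened bonds it expected the forming bond to be a little longer than the breaking one, and it guessed a central transition state.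

What has to be known first? The two distances at the saddle point. The calculation gives lengths of 1.48 Å for C6-O5 and 1.97 Å for C7-C6 at the transition state. Distances alone say nothing of how strongly the atoms are bound, and for that a definition is needed: by bond order is meant the Wiberg bond order in the IAO basis, by charge the IAO charge, at B3LYP-D3(BJ)/def2-SVP on the data set's geometries. With that in hand, the saddle point shows C6-O5 with a bond order of 0.78 at the transition state and C7-C6 with a bond order of 0.41. The other two bonds of the ring are found as C7-C2 with a bond order of 1.18 and C2-O5 with a bond order of 1.16. How much of each change is that? On the breaking bond, C6-O5 has made 33% of its change in bond order; on the forming bond, C7-C6 has made 41% of its change in bond order. For the pair, on average the two forming and breaking bonds stand at 37% of their change in bond order.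

Is the migrating group cyanide-like at the saddle point? The charges that speak to this are C6 with a charge of 0.18 e, C7 with a charge of 0.06 e and O5 with a charge of -0.32 e.

Now the energies, and with them the question of what exactly is being quoted: energies are given in electronic energy at B3LYP-D3/TZVP in the gas phase, unless something else is named, and a barrier is counted from the reactant as the data set optimised it on its own. The saddle point and the energies, at B3LYP-D3/TZVP, come from the RGD1 data set, which assigned the saddle point to this reaction with a trained classifier and reports no path followed from it at a DFT level; ours, on the data set's geometries, are the bond orders and charges, at B3LYP-D3(BJ)/def2-SVP. The data set lists this step in the opposite direction: the side told here as the reactant is the one that it lists as the product, and the barrier told here is counted from the data set's own energies of the saddle point and of that side.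

How high is the climb? The calculation gives a 40.9 kcal/mol barrier in electronic energy at B3LYP-D3/TZVP in the gas phase (above the reactant as the data set optimised it on its own). Where does the product stand? The calculation gives a reaction energy in electronic energy at B3LYP-D3/TZVP in the gas phase (between the molecules of the two sides, each as the data set optimised it on its own) that comes to -43.8 kcal/mol. The way back then faces a reverse barrier of 84.7 kcal/mol in electronic energy at B3LYP-D3/TZVP in the gas phase (above the product as the data set optimised it on its own).

That leaves the reckoning, item by item. On the barrier: the blind forecast of 31.0 kcal/mol for the barrier in electronic energy at B3LYP-D3/TZVP in the gas phase (above the reactant as the data set optimised it on its own) lies 9.9 kcal/mol under the calculated value. On the breaking bond: the blind forecast of 2.05 Å for C6-O5 at the transition state is 0.57 Å longer than the calculated value. On the forming bond: the forecast of 2.20 Å for C7-C6 is 0.23 Å longer than the calculated value. On the place of the saddle point between the two sides: the blind forecast that the transition state would be central does not hold: the transition state is early.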